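`CCC/C(C)=[C:3]1/[CH2:7][C:4](=O)[O:6]1`

Start with what hangs on the ring. The lactone is a four-membered ring. Its ring atoms are C3, C7, C4 and O6. C3 carries an exocyclic double bond to a carbon with a methyl group and a propyl group, C4 carries the carbonyl oxygen, and C7 is a plain methylene. The step as drawn is `CCC/C(C)=[C:3]1/[CH2:7][C:4](=O)[O:6]1>>CCCC(C)=[C:3]=[O:6].O=[C:4]=[CH2:7]`. The step drawn here, read from left to right, is a [2+2] cycloreversion of a 4-alkylidene beta-lactone to two ketenes.

On paper the bookkeeping is simple. C7-C3 breaks and C4-O6 breaks, while O6-C3 and C7-C4 each rise to a double bond. C3 stays with O6 in the substituted ketene, and C4 stays with C7 in the parent ketene.

The forecaster reasoned that C4-O6 would be the weaker of the two breaking bonds and the easier to stretch. It reasoned that the carbonyl oxygen next to C4 would help C4 as the ring opened. It thought of C7-C3 as a normal single bond that would lag until the ring had largely opened. C7-C3 should lengthen substantially only past the saddle point, so the forecaster expected C4-O6 to change first. The forecaster pictured a path in two stages through that one saddle point. Ketenes should be high in energy, so the forecaster expected a transition state late on the path, close to the two separating ketenes. The barrier should sit above the energy of the step, and the substituents on the exocyclic carbon should trim it slightly.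

Now to the path. Unless something else is named, an energy here is an electronic energy at B3LYP-D3(BJ)/def2-SVP in the gas phase, and a barrier is counted from the minimum at the reactant end of the path. Bond orders are Wiberg bond orders in the IAO basis. The two bonds to watch are C4-O6 and C7-C3. At 24% of the stretch of the path in which the bonds change the electronic energy at B3LYP-D3(BJ)/def2-SVP in the gas phase is 37.5 kcal/mol above the minimum at the reactant end of the path, with C7-C3 at 1.53 Å (bond order 0.93), C4-O6 at 1.80 Å (0.59).

Which of the two ring bonds changes first? The blind forecast that C4-O6 would change before C7-C3 along the path holds: along the path C4-O6 changes before C7-C3. C4-O6 is half changed at 30% of the stretch of the path in which the bonds change, and C7-C3 is half changed at 71% of that stretch.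

And the shape of the path? The blind forecast that the path would run in two stages does not hold: along the path the bonds change in one stage.

Where does the transition state lie? The transition state comes at 57% of the stretch of the path in which the bonds change. At the transition state, C7-C3 is less advanced than C4-O6. The blind forecast that the transition state would be late does not hold: judged by how far the bond changes have come at the transition state, 56% on average (under 40% early, over 60% late), the transition state is central; the per cent of the stretch says where it lies on the way, which is another measure.

Now the height of the saddle point. The calculation gives a barrier of 54.4 kcal/mol in electronic energy above the minimum at the reactant end of the path at ωB97M-V/def2-TZVP//B3LYP-D3(BJ)/def2-SVP in the gas phase. The path's own profile has a barrier of 51.6 kcal/mol in electronic energy above the minimum at the reactant end of the path at B3LYP-D3(BJ)/def2-SVP in the gas phase. The blind forecast of 48.0 kcal/mol for the barrier in electronic energy above the minimum at the reactant end of the path at B3LYP-D3(BJ)/def2-SVP in the gas phase lies 3.6 kcal/mol under the calculated value.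

Then look at C7-C3 and C4-O6 once more. At 98% of the stretch of the path in which the bonds change the electronic energy at B3LYP-D3(BJ)/def2-SVP in the gas phase is 40.2 kcal/mol above the minimum at the reactant end of the path, with C7-C3 at 2.43 Å (bond order 0.10), C4-O6 at 2.86 Å (0.02). At 98% of that stretch the path is not yet at its end: the energy there lies 12.6 kcal/mol above the minimum at the product end of the path. The whole step has a reaction energy in electronic energy between the minima at the two ends of the path at B3LYP-D3(BJ)/def2-SVP in the gas phase that comes to 27.6 kcal/mol.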